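Let us stand at the reactant end of the path and put the whole step on the board: `CC(C)C/[N:3]=[C:2](\C)[CH:9]=[C:4](C)[CH3:1]>>CC(C)C[NH:3]/[C:2](C)=[CH:9]\[C:4](C)=[CH2:1]`. We walk slowly along the chain on the left. N3 carries the isobutyl group, has no hydrogen of its own, and is joined to C2 by a double bond. C2 carries a methyl group and is joined to C9 by a single bond. C9 bears one hydrogen and is joined to C4 by a double bond. C4 carries a methyl group and also C1, a second methyl carbon, and one of the three hydrogens on C1 is H1. Counting along N3, C2, C9, C4, C1 and H1, we pass six atoms.

On the right, the former H1 is bonded to N3, and C1 keeps two hydrogens as a methylene end. C9 still bears its one hydrogen. The isobutyl group, the methyl group on C2 and the remaining methyl group on C4 come through the drawing unchanged.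

The step drawn here, read from left to right, is a [1,5] sigmatropic shift of hydrogen from a methyl group, cis to the imine carbon and facing the lone pair of nitrogen, to the nitrogen of a 1-azadiene, giving a dienamine.

So we write down what the drawing demands. H1-N3 forms and H1-C1 breaks. Along the chain, C1-C4 rises to a double bond, C9-C2 rises to a double bond, C4-C9 drops to a single bond and C2-N3 drops to a single bond.

We need two conventions on the board as well. For what comes, here the level is B3LYP-D3(BJ)/def2-SVP in the gas phase, energies are told in electronic energy and a barrier is measured from the minimum at the reactant end of the path, save where something else is named. By bond order is meant the Wiberg bond order in the IAO basis, by charge the IAO charge.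

Where on the stretch in which the bonds change does the transition state lie, how high is it, and how do H1-N3 and H1-C1 stand there? In the calculation, at 44% of the stretch of the path in which the bonds change, the electronic energy at B3LYP-D3(BJ)/def2-SVP in the gas phase is 23.7 kcal/mol above the minimum at the reactant end of the path, with H1-N3 at 1.32 Å (bond order 0.45), H1-C1 at 1.40 Å (0.45).

And what barrier do we write down for the step? The calculation puts the climb at a barrier of 23.7 kcal/mol above the minimum at the reactant end of the path, in electronic energy at B3LYP-D3(BJ)/def2-SVP in the gas phase. Right beside it stands a barrier of 27.6 kcal/mol above the minimum at the reactant end of the path, in electronic energy at ωB97M-V/def2-TZVP//B3LYP-D3(BJ)/def2-SVP in the gas phase.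

How do we class that transition state, going by the two bonds to H1? Early or late is judged here by the bond orders: on average the two forming and breaking bonds have come 52% of their way at the transition state (early under 40%, late over 60%), which makes it central; the place on the way, in per cent of the stretch, is a second measure. The path runs in one stage.

Where do H1-N3 and H1-C1 stand close to the far edge of the stretch, and at what energy? On the computed path, at 99% of the stretch of the path in which the bonds change, the electronic energy at B3LYP-D3(BJ)/def2-SVP in the gas phase is 8.5 kcal/mol above the minimum at the reactant end of the path, with H1-N3 at 1.02 Å (bond order 0.83), H1-C1 at 1.94 Å (0.06). From the point at 99% of that stretch the energy has 6.4 kcal/mol yet to fall to the minimum at the product end of the path. The calculation gives a 2.1 kcal/mol reaction energy between the minima at the two ends of the path, in electronic energy at B3LYP-D3(BJ)/def2-SVP in the gas phase.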